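Question: for the step `C/[C:5]([C:6](=O)[N:8](C)C)=[CH:3]\N>>C[C:5](=[C:6]=O)[C@@H:3](N)[N:8](C)C`, what did a forecast from the structures alone say about the barrier, the two changing nitrogen-carbon distances and the position of the transition state, and what does the calculation give?

The forecaster thought at once of a shift of the dimethylamino nitrogen from one terminus of a three-carbon unit to the other. It reasoned that such a shift through a small ring should be electronically disfavoured, so the barrier should be high. The forecaster argued that the nitrogen lone pair would be delocalised into the carbonyl group in the reactant, and that this stabilisation would be destroyed when the nitrogen reaches for the other carbon. The forecaster judged that the amino group on the receiving carbon could help somewhat, but that it could not make up for the cost of giving up a strong amide bond. The forecaster concluded that the product would be much less stable than the conjugated reactant, so the transition state should look like the product. On the distances it expected the new bond to be fairly advanced and the old bond to be substantially stretched.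

Now the structures themselves. In the reactant `C/[C:5]([C:6](=O)[N:8](C)C)=[CH:3]\N` the nitrogen N8 is bonded to the carbonyl carbon C6, and C3 carries an amino group. In the product `C[C:5](=[C:6]=O)[C@@H:3](N)[N:8](C)C` N8 sits on C3 beside that amino group. N8-C3 forms and N8-C6 breaks. C5-C3 drops to a single bond, and C6-C5 rises to a double bond. The reacting atoms N8, C6, C5 and C3 make up a ring of four atoms at the transition state.

The geometry comes next. The calculation gives N8-C3 at 2.00 Å and N8-C6 at 1.54 Å at the transition state. For what follows on bonding, the charges are IAO charges and the bond orders are of Wiberg's kind, in the IAO basis, at B3LYP-D3(BJ)/def2-SVP on the data set's geometries. The two nitrogen-carbon contacts show a bond order of 0.43 for N8-C3 at the transition state and a bond order of 0.80 for N8-C6. The carbon frame shows a bond order of 1.12 for C5-C3 and a bond order of 1.39 for C6-C5. On how far each nitrogen-carbon bond has changed: N8-C3 stands at 43% of its change in bond order, and N8-C6 stands at 32% of its change in bond order. For the pair as a whole, on average the two forming and breaking bonds stand at 38% of their change in bond order.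

The energies need a convention: barriers are counted from the reactant as the data set optimised it on its own; unless something else is named they are given in electronic energy, in the gas phase, at B3LYP-D3/TZVP. Bond orders and charges are ours, at B3LYP-D3(BJ)/def2-SVP on the geometries of the RGD1 data set; the energies are that set's own, at B3LYP-D3/TZVP; the set assigned the saddle point to this reaction with a trained classifier, and it reports no path followed from it at a DFT level. The calculation gives a barrier in electronic energy at B3LYP-D3/TZVP in the gas phase (above the reactant as the data set optimised it on its own) that comes to 38.0 kcal/mol. Between the two sides it gives a 28.1 kcal/mol reaction energy in electronic energy at B3LYP-D3/TZVP in the gas phase (between the molecules of the two sides, each as the data set optimised it on its own). For the way back it gives a 10.0 kcal/mol reverse barrier in electronic energy at B3LYP-D3/TZVP in the gas phase (above the product as the data set optimised it on its own).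

The verdicts follow, item by item. On the forming bond: the blind forecast of 1.85 Å for N8-C3 at the transition state was 0.15 Å too short, which counts as a hit. On the breaking bond: the forecast of 2.00 Å for N8-C6 was 0.46 Å too long. On the position of the saddle point: the blind forecast that the transition state would be late does not hold: the saddle point is early. On the height of the barrier: the blind forecast of 56.0 kcal/mol for the barrier in electronic energy at B3LYP-D3/TZVP in the gas phase (above the reactant as the data set optimised it on its own) was 18.0 kcal/mol too high.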